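Notes to self on the shift in `C=[C:4](C)[CH2:7][C:1](ON)=[O:6]>>C=[C:4](C)[O:6][C:1](ON)=[CH2:7]`. The forecaster had only the drawn structures, the list of bonds that change, and the method and medium that were asked about. It had no energy, no optimised geometry, no charge and no bond order.

What the drawing says is quickly told. In `C=[C:4](C)[CH2:7][C:1](ON)=[O:6]` the carbon C4 carries a methyl group and a terminal methylene group, and it is bonded to the methylene carbon C7. C7 is bonded to C1, the carbonyl carbon, which also carries O6 and the oxygen of the aminooxy group. In `C=[C:4](C)[O:6][C:1](ON)=[CH2:7]` C4 sits on O6. C4-O6 forms. C4-C7 breaks. C1-C7 rises to a double bond. C1-O6 drops to a single bond. The reacting atoms C4, C7, C1 and O6 close a ring of four atoms at the transition state.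

Now the forecaster's line of thought. The forecaster reasoned that C4 would travel across the unit made of C7, C1 and O6 in a single event, with all four atoms partly bonded at the top. It reasoned that overlap in so small a ring should be poor and that the migrating carbon could not easily invert. The forecaster thought that the alkene and the methyl group on C4 would help a little with any positive or radical-like character there (probably a mistake in the case of the alkene, since C4 is vinylic, not allylic), but it judged that this help would not offset the penalty of the four-centre arrangement. On that footing the barrier was expected to be very high. On the energy balance the forecaster argued that giving up a carbonyl double bond and a carbon-carbon single bond for an enol double bond and a carbon-oxygen single bond should cost energy. From a costly step the forecaster inferred that the transition state would be late, with the new carbon-oxygen contact expected to be already fairly short and the old carbon-carbon bond expected to be well stretched.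

On to the optimised structures, geometry before energy. For reference, the breaking bond starts from a C4-C7 distance of 1.51 Å at the reactant end of the path, and the new bond ends as a C4-O6 distance of 1.39 Å at the product end of the path. At the saddle point I note a C4-O6 distance of 1.78 Å at the transition state. On this forming contact, the forecast of 1.85 Å for C4-O6 came out 0.07 Å too long, which counts as a hit. The other side of the ring shows a C4-C7 distance of 2.09 Å. The forecast of 2.15 Å for C4-C7 came out 0.06 Å too long, which counts as a hit.

Next question: how far along is the bonding at that geometry? A convention to fix for these notes: charges are IAO charges and bond orders are Wiberg bond orders in the IAO basis, at B3LYP-D3(BJ)/def2-SVP. The two bonds to C4 have a C4-O6 bond order of 0.49 at the transition state and a C4-C7 bond order of 0.45. The two bonds that only change order have a C1-C7 bond order of 1.25 and a C1-O6 bond order of 1.39. Expressed as progress, C4-O6 has made 51% of its change in bond order, and C4-C7 has made 56% of its change in bond order. Averaged, the two forming and breaking bonds have made 53% of their change in bond order on average. Also worth writing down: along the path the bonds change in one stage. Regarding where the saddle point lies on the path, the blind forecast that the transition state would be late does not hold: the saddle point is central.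

Charges, each set beside its reactant value. The migrating carbon goes from 0.05 e on C4 at the reactant end of the path to 0.22 e on C4 at the transition state. The carbon it leaves carries -0.30 e on C7 at the reactant end of the path and then -0.48 e on C7 at the transition state. The oxygen it moves to has -0.42 e on O6 at the reactant end of the path and then -0.38 e on O6 at the transition state.

Finally the energies. Convention for everything below: unless something else is named, an energy here is an electronic energy at ωB97M-V/def2-TZVP on geometries from B3LYP-D3(BJ)/def2-SVP in the gas phase, and a barrier is counted from the minimum at the reactant end of the path. Between the two ends the calculation finds a 29.6 kcal/mol reaction energy in electronic energy between the minima at the two ends of the path at ωB97M-V/def2-TZVP//B3LYP-D3(BJ)/def2-SVP in the gas phase. For the climb I keep three values. The geometry method itself yields a barrier in electronic energy above the minimum at the reactant end of the path at B3LYP-D3(BJ)/def2-SVP in the gas phase that comes to 88.4 kcal/mol. A second functional returns a barrier in electronic energy above the minimum at the reactant end of the path at M06-2X/def2-TZVP//B3LYP-D3(BJ)/def2-SVP in the gas phase that comes to 90.6 kcal/mol. The reference value for these notes is a barrier in electronic energy above the minimum at the reactant end of the path at ωB97M-V/def2-TZVP//B3LYP-D3(BJ)/def2-SVP in the gas phase that comes to 89.3 kcal/mol. Against that number, the blind forecast of 58.0 kcal/mol for the barrier in electronic energy above the minimum at the reactant end of the path at ωB97M-V/def2-TZVP//B3LYP-D3(BJ)/def2-SVP in the gas phase came out 31.3 kcal/mol too low.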